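Student: When somebody quotes the barrier for this hydrogen shift, which number do they mean?

Tutor: Look at the drawn structures before any number. The reactant `O=[N+]([O-])c1ccc([C@@H:1]2[CH:2]=[CH:5][CH:9]=[CH:6]2)cc1` has a five-membered carbon ring. C1 is its one saturated carbon; it carries H1 and the para-nitrophenyl group. On either side of C1 stand C2 and C6, the two ends of the ring's diene. In the product `O=[N+]([O-])c1ccc([C:1]2=[CH:2][CH:5]=[CH:9][CH2:6]2)cc1` the hydrogen stands on the neighbouring ring carbon. H1-C1 breaks and H1-C6 forms. C1-C2 rises to a double bond, C2-C5 drops to a single bond, C5-C9 rises to a double bond and C9-C6 drops to a single bond. C6 is now the saturated carbon, and the aryl group is attached to a carbon of the diene.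

A forecaster who saw only these structures expected the hydrogen to pass across with no intermediate. It reasoned that the ring keeps C1 and C6 close, so that the shift should need little reorganisation. The forecaster argued that the aryl group on C1, helped by its nitro group, could take up the electron density drifting toward C1 as its bond to hydrogen loosens, and it expected a barrier somewhat below that of the unsubstituted ring. For the reaction energy, the forecaster thought that the aryl group is cut off from the diene in the reactant and would join it in one conjugated system in the product. That gain should make the step release energy, though the forecaster judged the release limited since only the aryl conjugation is added.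

Now the convention: barriers are counted from the reactant at its lowest located minimum; unless something else is named they are given in electronic energy, in the gas phase, at ωB97M-V/def2-TZVP//B3LYP-D3(BJ)/def2-SVP. For this saddle point the calculation finds a barrier of 24.4 kcal/mol in electronic energy above the reactant at its lowest located minimum at ωB97M-V/def2-TZVP//B3LYP-D3(BJ)/def2-SVP in the gas phase. The blind forecast of 24.5 kcal/mol for the barrier in electronic energy above the reactant at its lowest located minimum at ωB97M-V/def2-TZVP//B3LYP-D3(BJ)/def2-SVP in the gas phase came out 0.1 kcal/mol too high, which counts as a hit. On the balance between the two sides, the blind forecast of -4.5 kcal/mol for the reaction energy in electronic energy between the separate, relaxed molecules of the two sides at ωB97M-V/def2-TZVP//B3LYP-D3(BJ)/def2-SVP in the gas phase came out 0.6 kcal/mol too high, which counts as a hit.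

The starting point of the count comes next. Counted along the path itself, the same saddle point has a barrier of 24.5 kcal/mol in electronic energy above the minimum at the reactant end of the path at ωB97M-V/def2-TZVP//B3LYP-D3(BJ)/def2-SVP in the gas phase.

Then the level of theory: with the saddle point and the minima on both sides kept as optimised at B3LYP-D3(BJ)/def2-SVP, the barrier in electronic energy above the reactant at its lowest located minimum in the gas phase comes to 23.0 kcal/mol at B3LYP-D3(BJ)/def2-SVP, 24.4 kcal/mol at M06-2X/6-31G(d), 21.2 kcal/mol at PBE0-D3(BJ)/def2-TZVP, 24.1 kcal/mol at ωB97X-D/def2-TZVP and 24.4 kcal/mol at ωB97M-V/def2-TZVP. As shifts, set against B3LYP-D3(BJ)/def2-SVP, M06-2X/6-31G(d)//B3LYP-D3(BJ)/def2-SVP raises the barrier, counted from the reactant at its lowest located minimum, by 1.4 kcal/mol, both in electronic energy in the gas phase. Set against B3LYP-D3(BJ)/def2-SVP, PBE0-D3(BJ)/def2-TZVP//B3LYP-D3(BJ)/def2-SVP lowers the barrier, counted from the reactant at its lowest located minimum, by 1.8 kcal/mol, both in electronic energy in the gas phase. Set against B3LYP-D3(BJ)/def2-SVP, ωB97X-D/def2-TZVP//B3LYP-D3(BJ)/def2-SVP raises the barrier, counted from the reactant at its lowest located minimum, by 1.1 kcal/mol, both in electronic energy in the gas phase.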